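The molecule carries a pyridine ring and a cyclohexane ring, joined by an open chain with amide links: `[CH2:6]([C:3]1([CH2:4][CH2:1][CH2:8][CH2:2][CH2:5]1)[CH2:7]C(NC(C)(C)CC(Nc1cncc(c1N)C(O)=O)=O)=O)N`. The rings share no atom, and each keeps its own place at an end of the chain. The pyridine ring bears a carboxylic acid, an amino group and an amide nitrogen on neighbouring carbons, with the amino group in the middle. From that nitrogen the chain runs through a carbonyl carbon, a methylene, and a carbon holding a pair of methyl groups. It then reaches another amide, whose carbonyl carbon is bonded to C7. C7 is a methylene bonded to C3, and C3 also holds C6, a methylene ending in an amino group.

Behind both energies and geometries stands OrbMol v2 (a neural network potential).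

The moving part is the saturated ring, C3-C4-C1-C8-C2-C5, with C5 bonded back to C3. What happens here is a cyclohexane ring moving out of its chair.

C3 is the only ring atom with substituents; the other ring atoms are all methylene groups. C4 and C5 flank C3, and C8 lies across the ring from it. The long arm through C7 and the short arm through C6 both ride on C3, and the pyridine end lies far out along the long arm.

The drawing leaves the ring's shape open. Which arm on C3 stands axial, and which equatorial? C7 on C3 is equatorial and C6 on C3 is axial in the starting chair. Must the starting chair be the lower of the ring's chairs? A chair with an axial group need not be the lower of the ring's two chairs. What shape does the ring reach at the end of this step? From the chair the ring goes over to a twist-boat.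

The potential approximates ωB97M-V in def2-TZVPD.

How deep does the ring pucker along the path? The ring's puckering amplitude goes from 0.56 Å in the chair to 0.57 Å at the saddle and to 0.75 Å in the twist-boat. How tall is the climb out of the chair?

Barriers count from the starting form, as gas-phase electronic energy, unless said otherwise.

The step costs a 10.1 kcal/mol barrier in electronic energy, and the same step carries a barrier of 10.1 kcal/mol in free energy at 298 K, low modes treated after Grimme.

The barrier belongs to a single initial conformer.

The end lies 5.8 kcal/mol above the start in electronic energy. The twist-boat then faces a barrier of 4.3 kcal/mol in electronic energy for the way back. In free energy at 298 K the end lies at 5.8 kcal/mol against the start.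

The inverted chair lies beyond this step and was left out.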